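`C[Si](C)(C)[C@@H:7]1[C:3](=O)[CH:6]=[C:4]1F`

The bonds to be made and broken lie among four carbon atoms, C3, C4, C6 and C7, in the reaction `C[Si](C)(C)[C@@H:7]1[C:3](=O)[CH:6]=[C:4]1F>>C[Si](C)(C)/[CH:7]=[C:4](\F)[CH:6]=[C:3]=O`. As drawn, from left to right, this step is an electrocyclic ring opening of a cyclobutenone to a vinylketene.

On the left stands a four-membered ring of carbon atoms with one carbonyl group and one double bond in the ring. Going round it, the atoms run C7, C3, C6, C4 and back to C7. C3 carries the carbonyl oxygen. C6 carries one hydrogen. C4 carries a fluorine atom, and the ring double bond joins it to C6. C7 carries one hydrogen and a trimethylsilyl group, and it is the one stereocentre of the reactant, drawn with a defined configuration. The carbon with the silyl group is therefore bonded to the carbonyl carbon on one side and to the fluorine-bearing carbon on the other.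

On the right stands an open chain. It runs from the trimethylsilyl group through C7, C4 and C6 to C3 and ends at the oxygen. One bond of the ring is lost: C3-C7 breaks. The three other changes take place in bonds that are present on both sides of the arrow. C3-C6 rises to a double bond, and C3 then has double bonds to C6 and to its oxygen, which makes up the ketene end of the chain. C4-C7 rises to a double bond, and C6-C4 drops to a single bond. The substituents stay where they were drawn: the fluorine atom remains on C4, at one end of the new double bond, and the trimethylsilyl group remains on C7, at the other end of it. C6 keeps its hydrogen and now links the fluorine-bearing carbon to the ketene carbon. C7 keeps its hydrogen too, and in the product it is a carbon of a double bond, with the stereocentre gone.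

Counted from the minimum at the reactant end of the path, the energies are electronic, at B3LYP-D3(BJ)/def2-SVP in the gas phase; how far a bond has come is measured by the share made of its change in Wiberg bond order from end to end of the path. This step's barrier is 20.8 kcal/mol and its reaction energy -4.0 kcal/mol. At the saddle point C3-C7 measures 2.13 Å (bond order 0.42). At the saddle point the breaking bond has come 57% of its way; its class, 632 steps computed alike, has a median of 59%, with eight of ten from 56% to 63%: this step lies at the lower edge of that span, within a point of its end. Cut in two at their median reaction energy, -1.5 kcal/mol, these steps part so: the half with the lower reaction energies has its saddle points at a median of 58%, the other half at 60%: in this class the bonds have come less far at the saddle points of the steps with the lower reaction energies; this step is of the half with the lower reaction energies. Beside two other classes computed alike, from the most downhill on, each with its median reaction energy and the median of how far the bonds have come at its saddle points: 233 steps of the kind a 1,3-dipolar cycloaddition of a diazo compound to an alkyne: -44.0 kcal/mol, 27%; 142 steps of the kind a loss of carbon dioxide from a beta-lactone ([2+2] cycloreversion to an alkene): -14.7 kcal/mol, 59%; this step's own class, 632 steps: -1.5 kcal/mol, 59%. In this step's class the bonds have come within 4 points of the class's median in eight of ten or more of the steps: so much to allow for on a next step of the class; less far the lower that next step's reaction energy.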